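Let us start with the bonds. We draw the reactant `[H]/[N:3]=[C:2](\C)[C:5](=O)[O:9]N` on the left and the product `C[C:2]1([O:9]N)[NH:3][C:5]1=O` on the right. In the reactant, the imine carbon C2 carries a methyl group and is joined to the carbonyl carbon C5, and C5 holds O9, which in turn bears an amino group. In the product, C2, N3 and C5 make a ring of three atoms, and O9 with its amino group now sits on C2. So C5-N3 forms, C2-O9 forms, and C5-O9 breaks. C2-N3, drawn double on the left, drops to a single bond. At the saddle point the reacting atoms N3, C2, C5 and O9 form a ring of four atoms. Which other reactions change the same bonds?

The members of the class share this much: C5-N3 and C2-O9 form, C5-O9 breaks, and C2-N3 changes its bond order, from one reactant molecule, in the RGD1 data set, computed anew at B3LYP-D3(BJ)/def2-SVP. Nothing else is shared by rule. The numbers of the class are counted over 47 of the reactions of this class from the RGD1 data set that we have computed anew, each with a path of our own that joins its two ends.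

We look at geometry before we look at energy. How long are the forming and breaking bonds at the saddle points of that set? For the migrating oxygen we find a median C2-O9 length of 1.72 Å at the transition states of the class and a 10th-percentile C2-O9 length of 1.59 Å. For the bond it leaves, there is a median C5-O9 length of 2.18 Å, with a 90th-percentile C5-O9 length of 2.28 Å. For the closing bond we have a 10th-percentile C5-N3 length of 1.50 Å.

What does the card then say about our own case, and where does our own saddle point lie? For the ring closure, the class card's estimate of 2.21 Å for C5-N3 at the transition state, made without this reaction, came out 0.66 Å too long. For the oxygen's new attachment, the class card's estimate of 1.71 Å for C2-O9 at the transition state, made without this reaction, came out 0.28 Å too short. For its old attachment, the class card's estimate of 2.18 Å for C5-O9 at the transition state, made without this reaction, came out 0.38 Å too long. The optimised saddle point itself has lengths of 1.55 Å for C5-N3 and 1.99 Å for C2-O9 and 1.80 Å for C5-O9 at the transition state. Which of the two bonds to O9 is the tighter one there? We read that C5-O9 at the transition state, 1.80 Å, is shorter than C2-O9, 1.99 Å.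

How far has each bond come at that point? A word on terms: by bond order is meant the Wiberg bond order in the IAO basis, at B3LYP-D3(BJ)/def2-SVP. On that scale, C5-N3 is further along than C2-O9 at the transition state. Likewise, at the transition state, C5-O9 is further along than C2-O9. As for the place of the saddle point along the path, the transition state is central.

Now the energies, and a convention for them: what follows is electronic energy at ωB97M-V/def2-TZVP on geometries from B3LYP-D3(BJ)/def2-SVP in the gas phase wherever nothing else is named, with each barrier counted from the minimum at the reactant end of the path. Our anchor is a median barrier of the class of 63.2 kcal/mol in electronic energy above the minimum at the reactant end of the path. How well does such a median serve for a member it has not seen? Counted over the same set, we get a mean absolute error of 12.3 kcal/mol for the card's own estimate of the barrier in electronic energy (the median of the other members), each member left out in turn. And for this reaction, the class card's estimate of 62.8 kcal/mol for the barrier in electronic energy above the minimum at the reactant end of the path at ωB97M-V/def2-TZVP//B3LYP-D3(BJ)/def2-SVP in the gas phase, made without this reaction, came out 18.7 kcal/mol too low. How high is the climb in the calculation of the case itself? The path over the ring of four atoms comes with an 81.5 kcal/mol barrier in electronic energy above the minimum at the reactant end of the path at ωB97M-V/def2-TZVP//B3LYP-D3(BJ)/def2-SVP in the gas phase. Where does the product end lie? The calculation returns a reaction energy of 33.1 kcal/mol in electronic energy between the minima at the two ends of the path at ωB97M-V/def2-TZVP//B3LYP-D3(BJ)/def2-SVP in the gas phase.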